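`c1coc([C:5]2=[CH:1][CH:6]=[CH:9][C@H:4]2[SiH3:2])n1`

Read as drawn, the reactant is built on a five-membered carbon ring, with C5, C1, C6, C9 and C4 as its ring atoms. C4 is the saturated ring carbon: it bears the silyl group through Si2, and it bears one hydrogen. One ring neighbour of C4 is C5, which carries an oxazole ring, attached through the carbon that lies between the oxygen and the nitrogen of that ring. The other ring neighbour of C4 is C9, which bears a hydrogen and no other group. C5 is double-bonded to C1, C9 is double-bonded to C6, and C1 and C6 are joined to each other by a single bond.

The step as drawn is `c1coc([C:5]2=[CH:1][CH:6]=[CH:9][C@H:4]2[SiH3:2])n1>>c1coc([C:5]2=[CH:4][C@H:9]([SiH3:2])[CH:6]=[CH:1]2)n1`. On the right-hand side Si2 stands on C9, C4 is double-bonded to C5, and the oxazole ring is still attached to C5.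

The step drawn here, read from left to right, is a [1,5]-sigmatropic shift of a silyl group around a cyclopentadiene ring.

At silicon, two bonds must change: Si2-C9 forms and Si2-C4 breaks. In the ring, as drawn, C1-C5 drops to a single bond and C4-C5 rises to a double bond. Likewise, C9-C6 drops to a single bond and C6-C1 rises to a double bond.

Bond orders are Wiberg bond orders in the IAO basis and charges are IAO charges. What follows is electronic energy at B3LYP-D3(BJ)/def2-SVP in the gas phase, with each barrier counted from the minimum at the reactant end of the path, wherever nothing else is named.

Along the path, the atoms to watch are Si2, C9 and C4: the point at 24% of the stretch of the path in which the bonds change has an electronic energy at B3LYP-D3(BJ)/def2-SVP in the gas phase of 9.6 kcal/mol above the minimum at the reactant end of the path, with 2.38 Å for Si2-C9 (bond order 0.16), 2.00 Å for Si2-C4 (0.70).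

Where does the transition state lie? 46% of the stretch of the path in which the bonds change lies before the transition state.

How far have the bond changes come there? Judged by how far the bond changes have come at the transition state, 52% on average (under 40% early, over 60% late), the transition state is central; the per cent of the stretch says where it lies on the way, which is another measure.

How high is the saddle point? The calculation finds a barrier of 15.4 kcal/mol above the minimum at the reactant end of the path, in electronic energy at B3LYP-D3(BJ)/def2-SVP in the gas phase. Beside that figure stands a barrier of 13.1 kcal/mol above the minimum at the reactant end of the path, in electronic energy at ωB97M-V/def2-TZVP//B3LYP-D3(BJ)/def2-SVP in the gas phase.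

The path has a single stage.

Then the atoms to look at are again Si2, C9 and C4: the point at 75% of the stretch of the path in which the bonds change has an electronic energy at B3LYP-D3(BJ)/def2-SVP in the gas phase of 8.9 kcal/mol above the minimum at the reactant end of the path, with 1.97 Å for Si2-C9 (bond order 0.72), 2.45 Å for Si2-C4 (0.12).

The path goes on beyond the point at 75% of that stretch: the energy there is still 6.2 kcal/mol above the minimum at the product end of the path.

The calculation gives a 2.7 kcal/mol reaction energy between the minima at the two ends of the path, in electronic energy at B3LYP-D3(BJ)/def2-SVP in the gas phase.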